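What happens when the substrate meets bromoethane in `c1(C(=O)/C=C/c2cc([c:9](c(c2)C)[O-:6])/C=N/c2sccn2)ccco1.C[CH2:3][Br:2]>>n1c(/N=C/c2cc(cc(C)[c:9]2[O:6][CH2:3]C)/C=C/C(c2occc2)=O)scc1.[Br-:2]`, and how high does the barrier lie?

The forecaster thought that O6 would attack C3 from the back side as bromide left. It reasoned that this oxygen would be a weak nucleophile for an anion. The forecaster argued that the charge on O6 would spread through the ring into the enone carbonyl and that the ortho imine would accept charge as well. It expected the oxygen to be far less basic than a simple phenoxide. It also expected a small added cost from the two groups beside O6 and from the methyl group on C3. The forecaster reasoned that contacts between the hydrogens of bromoethane and the anion could raise the barrier slightly. It concluded that the barrier would lie well above that of a small alkoxide.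

The forecaster reasoned that a poor nucleophile and a modest driving force would give a somewhat late transition state. It expected C3-Br2 to be substantially stretched there. It expected O6-C3 to be fairly tight and clearly longer than the ether bond of the product.

Now let us look at the step itself, one question at a time.

What happens here is a halide displacement at carbon by an aryloxide.

As drawn, O6-C3 forms and C3-Br2 breaks, and O6 is attached to the ring carbon C9. For the height of the barrier we turn to the calculation.

OrbMol v2 (a neural network potential) produced both geometries and energies. Values are gas-phase electronic energy, counted from the two partners' complex, if nothing else is said.

For this pair of reactants the calculation arrives at a barrier of 21.5 kcal/mol. The blind guess of 22.0 kcal/mol for the barrier turned out 0.5 kcal/mol too high. The path was traced from a single initial conformer.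

Next, you will want to know what the transition state looks like. GFN2-xTB yielded charges and Wiberg bond orders. The optimised saddle point has a bond order of 0.33 for O6-C3 at the saddle, beside a bond order of 0.49 for C3-Br2. The bond from the ring to that oxygen stands at a bond order of 1.37 for C9-O6. Between the two reactants, the substrate has given up charge at the transition state, and the bromoethane has taken up charge at the saddle point.

Lengths give the same structure in ångströms, so let us take the bond to bromine. The optimised structures have C3-Br2 of length 1.97 Å at the path's start and C3-Br2 measuring 2.50 Å in the transition state. The guess of 2.42 Å for C3-Br2 ended up 0.08 Å too short.

Finally, consider the bond to oxygen. The computed saddle point has O6-C3 at 1.99 Å at the saddle point, and the computed product has O6-C3 measuring 1.46 Å at the product end. The blind forecast of 1.97 Å for O6-C3 at the saddle point proved 0.02 Å too short. The potential imitates ωB97M-V/def2-TZVPD.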